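`C[c:2]1[n:7][n:8][n:1](-c2c(F)c(F)c(F)c(F)c2F)[n:5]1`

The bonds to track are C2-N7, N1-N8, C2-N5 and N8-N7, in this reaction: `C[c:2]1[n:7][n:8][n:1](-c2c(F)c(F)c(F)c(F)c2F)[n:5]1>>C[C:2]#[N+:5][N-:1]c1c(F)c(F)c(F)c(F)c1F.[N:7]#[N:8]`. The step drawn here, read from left to right, is a loss of dinitrogen from a 2,5-disubstituted tetrazole to a nitrile imine.

The starting material, `C[c:2]1[n:7][n:8][n:1](-c2c(F)c(F)c(F)c(F)c2F)[n:5]1`, is a five-membered ring of one carbon and four nitrogens. Going round it from the carbon, C2 is joined to N7, N7 to N8, N8 to N1, N1 to N5, and N5 back to C2. Two substituents sit on this ring. C2 bears a methyl group. N1 bears a pentafluorophenyl group, a benzene ring with fluorine on all five of its free positions, and that includes both positions next to the carbon attached to N1. N5, N7 and N8 carry no substituent at all. In the ring, N5 and N7 are the neighbours of C2, while N5 and N8 are the neighbours of N1.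

Two bonds have to go. C2-N7 breaks, and N1-N8 breaks. That opens the ring and divides it into two fragments. One fragment is N7 and N8, still joined to each other, and it leaves as dinitrogen, `[N:7]#[N:8]`, with N8-N7 drawn as a triple bond. The other fragment is the open chain `C[C:2]#[N+:5][N-:1]c1c(F)c(F)c(F)c(F)c1F`, in which the atoms run from the methyl group through C2 and N5 to N1 and on to the fluorinated aryl ring. In that chain C2-N5 is drawn as a triple bond, N5 bears a formal positive charge and N1 a formal negative charge. The two substituents stay where they were: the methyl group on C2, the aryl ring on N1. Every pair of atoms bonded in the two products was already bonded in the ring, so the step makes no new connection between atoms that were apart. Anyone drawing the arrows has these four bonds to watch: the two that break and the two that end up drawn as triple bonds.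

Energies are electronic, at B3LYP-D3(BJ)/def2-SVP in the gas phase, counted from the minimum at the reactant end of the path; how far a bond has come means the share made of its change in Wiberg bond order between the path's two ends. 32.5 kcal/mol up to the saddle point, +11.3 kcal/mol from end to end of the path. The saddle point has C2-N7 at 1.76 Å (bond order 0.55) and N1-N8 at 2.18 Å (bond order 0.30). There the two breaking bonds have come 67% of their way on the mean; in its class, 74 steps computed alike, the median is 68% and eight of ten lie between 67% and 71%: this step lies at the lower edge of that span, within a point of its end. Up to a reaction energy of +20.4 kcal/mol, their median, these steps make up the less uphill half, with saddle points at a median of 68%; the other half at 69%: within a point of each other: in this class the two halves do not part; this step is of the less uphill half. Three classes computed alike, in the order of their median reaction energies, each with that median and with the median of how far the bonds have come at its saddle points: 120 steps of the kind an epoxidation of an alkene by a peracid (the Prilezhaev reaction): -52.6 kcal/mol, 28%; 434 steps of the kind a 1,3-dipolar cycloaddition of an azide to an alkene: -21.0 kcal/mol, 35%; this step's own class, 74 steps: +20.4 kcal/mol, 68%. Within 3 points of the median of this step's class: there lie eight of ten or more of its steps, and so much a next step of the class has to allow for.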